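Notes to self on a blind forecast and the calculation that followed it. The forecaster could see the two drawn structures, the list of bonds that change, and the kind of calculation that would be done. It could see nothing that comes out of that calculation: no length, no bond order, no energy.

The step itself is `C1N[C@H]1[C@@H]1[O:7][CH2:8]1>>C1N[C@H]1[C@@H]1[O+:7]=[C-:8]1.[H][H]`. The reactant `C1N[C@H]1[C@H]1[CH2:8][O:7]1` has a three-membered ring with oxygen joined to a three-membered ring with nitrogen. C8 is the methylene carbon of the oxygen ring and carries H8a and H8b. C8-H8a breaks, C8-H8b breaks, and H8a-H8b forms. What leaves is `[H][H]`, and what stays is `[C-:8]1=[O+:7][C@H]1[C@H]1CN1`, drawn with a formal negative charge on C8 and a formal positive charge on O7. The three reacting atoms C8, H8a and H8b form a three-membered ring at the transition state.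

Now the forecaster's reasoning. The forecaster pictured the product as a carbon with only two partners, helped by a lone pair of the neighbouring oxygen. The forecaster reasoned that two strong bonds from carbon to hydrogen would have to be given up before the new bond between the hydrogens and the help from oxygen could pay anything back. It therefore expected a very costly climb. The forecaster judged that the nitrogen ring would be a spectator. From the cost of the product, the forecaster concluded that the transition state should look like the products. The new bond between the hydrogens was expected to be almost at the length of the free molecule, only somewhat stretched. The forecaster thought that the two hydrogens would leave unevenly, with one bond to carbon moderately stretched and the other stretched much further. It assumed that H8b would be the hydrogen at the intermediate stage of departure.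

On to the geometry. The calculation gives C8-H8a at 1.10 Å at the reactant end of the path and C8-H8b at 1.10 Å. At the saddle point it gives lengths of 1.01 Å for H8a-H8b and 1.67 Å for C8-H8a and 1.19 Å for C8-H8b at the transition state. For reference on the new bond, the calculation puts H8a-H8b at 0.76 Å at the product end of the path. On the two bonds to carbon, C8-H8a at the transition state, 1.67 Å, is longer than C8-H8b, 1.19 Å.

How far have the bonds changed by then? A word on definitions: the charges are IAO charges and the bond orders are of Wiberg's kind, in the IAO basis, at B3LYP-D3(BJ)/def2-SVP. By the calculation, H8a-H8b has made 28% of its change in bond order at the transition state, and C8-H8a has made 37% of its change in bond order. For the third bond, C8-H8b has made 32% of its change in bond order. Over the set, on average the three forming and breaking bonds stand at 32% of their change in bond order. The calculation also gives a synchronicity of 0.93 at the transition state, and the path has a single stage. The bond to oxygen shows a C8-O7 bond order of 1.13 at the transition state.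

The motion across the saddle point has a single imaginary frequency of 1161i cm-1. Within that mode, H8a-H8b makes up 48% of the stretching of the three forming and breaking bonds in the imaginary mode.

Then the energies, and the convention for them: what follows is electronic energy at ωB97M-V/def2-TZVP on geometries from B3LYP-D3(BJ)/def2-SVP in the gas phase wherever nothing else is named, with each barrier counted from the minimum at the reactant end of the path. The calculation gives a barrier of 95.4 kcal/mol in electronic energy above the minimum at the reactant end of the path at ωB97M-V/def2-TZVP//B3LYP-D3(BJ)/def2-SVP in the gas phase. For the whole step it gives a reaction energy of 71.8 kcal/mol in electronic energy between the minima at the two ends of the path at ωB97M-V/def2-TZVP//B3LYP-D3(BJ)/def2-SVP in the gas phase.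

Now the verdicts, item by item. On the height of the climb, the blind forecast of 88.0 kcal/mol for the barrier in electronic energy above the minimum at the reactant end of the path at ωB97M-V/def2-TZVP//B3LYP-D3(BJ)/def2-SVP in the gas phase came out 7.4 kcal/mol too low. On the new bond between the hydrogens, the blind forecast of 0.95 Å for H8a-H8b at the transition state came out 0.06 Å too short, which counts as a hit. On the bond from carbon to H8b, the forecast of 1.45 Å for C8-H8b came out 0.26 Å too long. On where the saddle point lies along the path, the blind forecast that the transition state would be late does not hold: the saddle point is early.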